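The bonds to be made and broken in `C[CH:9]([CH3:1])[S@@:7](C)=[N:8]C(=O)c1ccc(C#N)cc1>>C[CH:9]=[CH2:1].C[S:7][NH:8]C(=O)c1ccc(C#N)cc1` are three: H1-N8 forms, H1-C1 breaks and C9-S7 breaks. As drawn, from left to right, this step is a syn elimination of a sulfilimine over five centres, the nitrogen taking the beta hydrogen, giving an alkene and a sulfenamide. The reactant `C[CH:9]([CH3:1])[S@@:7](C)=[N:8]C(=O)c1ccc(C#N)cc1` is drawn as a neutral molecule. Its sulfur, S7, carries three groups: a methyl group, an isopropyl group attached through C9, and N8, which is drawn doubly bonded to S7. S7 is also the one stereocentre of the drawing. C9 is a secondary carbon bearing S7, one hydrogen, an unlabelled methyl group and C1. C1 is the other methyl carbon of the isopropyl group, and H1 is one of its three hydrogens. N8 bears no hydrogen in the reactant; besides S7, its neighbour is the carbonyl carbon of a benzoyl group whose ring has a cyano group in the para position. One molecule gives two. The alkene `[CH2:1]=[CH:9]C` is propene, in which C1-C9 rises to a double bond and C1 is a methylene end. The sulfenamide `C[S:7][NH:8]C(=O)c1ccc(C#N)cc1` contains the new H1-N8 bond: N8 now bears the former H1, S7 and the carbonyl carbon, the sulfur-nitrogen bond is drawn single, and S7 bears the methyl group and N8. In this class one molecule passes through the saddle point; level, geometries and harmonic frequencies: B3LYP-D3(BJ)/def2-SVP, gas phase; both barriers count from the reactant at its lowest located minimum. A barrier with zero-point energy is the electronic barrier plus the change in the energy that vibrations retain at absolute zero. In electronic energy the barrier is 24.0 kcal/mol, with zero-point energy 20.3 kcal/mol: this step's correction comes to -3.7 kcal/mol. The class is counted over 95 steps: their median correction is -3.7 kcal/mol, and four in five of them fall between -3.9 kcal/mol and -3.5 kcal/mol; the step told here lies inside that range. The rule to carry over: electronic barrier less 3.7 kcal/mol gives the barrier with zero-point energy, within 0.2 kcal/mol for at least four in five counted steps. On this step the rule predicts 20.3 kcal/mol, the calculation finds 20.3 kcal/mol, 0.0 kcal/mol away, inside the margin. On the same geometries the more reliable ωB97M-V/def2-TZVP gives this step an electronic barrier of 36.0 kcal/mol.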